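The alkene `C[C:6](CO)=[CH2:9]` bears a methyl group and a hydroxymethyl group on C6, and C9 is a methylene end with two hydrogens. In nitrous oxide, `[N-:8]=[N+:1]=[O:3]`, N1 stands between the end atoms O3 and N8, with a formal positive charge on N1 and a formal negative charge on N8. The product is `C[C@@:6]1(CO)[O:3][N:1]=[N:8][CH2:9]1`. As drawn, from left to right, this step is a 1,3-dipolar cycloaddition of nitrous oxide to an alkene. The product is a neutral five-membered ring, running C6, O3, N1, N8, C9 and back to C6. Two bonds form: O3-C6 at the alkene carbon with the two substituents, and N8-C9 at the methylene end. C6-C9 drops to a single bond, and O3-N1 drops to a single bond. In the ring, a double bond joins N1 and N8, and O3 links N1 to C6. C6 carries the methyl group, the hydroxymethyl group, O3 and C9, four different substituents, and is drawn as a stereocentre with one configuration. Electronic energies in the gas phase are used throughout; one set of geometries, optimised at B3LYP-D3(BJ)/def2-SVP, serves both levels; reaction energies are differences between the separate, relaxed molecules of the two sides. The reaction energy of this step is -6.8 kcal/mol at B3LYP/def2-SVP, -11.2 kcal/mol at B3LYP-D3(BJ)/def2-SVP: the reaction energy shifts by -4.4 kcal/mol. Among the 284 steps counted for this class, shifts run from -6.1 kcal/mol to -4.0 kcal/mol in eight cases of ten, with a median of -5.0 kcal/mol; this step, one of those counted, lies inside that span. Given a further step of the class, take 5.0 kcal/mol off the value at B3LYP/def2-SVP, and the result estimates that step's reaction energy at B3LYP-D3(BJ)/def2-SVP, usually to within 1.1 kcal/mol, that span's farthest reach from its median; that margin is on the change of level alone. Applied to this step, the rule turns -6.8 kcal/mol into -11.8 kcal/mol (less 5.0 kcal/mol); the value computed at B3LYP-D3(BJ)/def2-SVP is -11.2 kcal/mol, 0.6 kcal/mol away, inside the margin; the rule aside, 4.4 kcal/mol separates the value at B3LYP/def2-SVP from the value at B3LYP-D3(BJ)/def2-SVP.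

How often such an estimate holds was counted on some computed cases of the class; for further cases it may hold less often.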